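`C[S:5]C.C1C[CH:2]([F:8])C1`

Note to self on the sulfide and the fluorinated ring. C2 is a ring carbon of a four-membered carbon ring, and it carries F8 and one hydrogen; its two ring neighbours are methylene groups. S5 sits between two methyl groups. Drawn out: `C[S:5]C.C1C[CH:2]([F:8])C1>>C[S+:5](C)[CH:2]1CCC1.[F-:8]`. As drawn, from left to right, this step is a bimolecular alkylation of a sulfide by an alkyl halide to a sulfonium salt.

Reading the drawing: S5-C2 forms and C2-F8 breaks. Two neutral molecules stand on the left. On the right stand a cation with its formal positive charge on S5 and a fluoride anion. S5 keeps both methyl groups, and the four-membered ring is still there on the right-hand side.

The forecaster reasoned that fluoride should be a poor leaving group with a strong short bond to carbon. The forecaster thought the uncharged sulfur would be a moderate nucleophile. The forecaster argued that a secondary ring carbon should resist flattening at the transition state. All of this should put the barrier well above that of a substitution on an open-chain primary halide. The forecaster concluded that the reluctant leaving group would make the transition state late. The forecaster reasoned that sulfur must begin bonding before fluoride would leave, so that S5-C2 would change before C2-F8. The forecaster reasoned that the medium should stabilise the separating ions, which would allow a single concerted substitution. The forecaster pictured one transition state on a path that should run in one smooth stage.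

Conventions for these notes: barriers are counted from the complex of the two partners; unless something else is named they are given in electronic energy, in a conductor-like polarizable continuum model of acetonitrile, at B3LYP-D3(BJ)/ma-def2-SVP (with p functions on hydrogen); the geometries were optimised in that medium too. Bond orders are Wiberg bond orders in the IAO basis.

Now along the path. The bonds to watch are S5-C2 and C2-F8. At 25% of the stretch of the path in which the bonds change the electronic energy at B3LYP-D3(BJ)/ma-def2-SVP (with p functions on hydrogen) in a conductor-like polarizable continuum model of acetonitrile is 24.9 kcal/mol above the complex of the two partners, with S5-C2 at 2.69 Å (bond order 0.13), C2-F8 at 1.77 Å (0.57).

Where does the transition state lie? The transition state comes at 54% of the stretch of the path in which the bonds change. The blind forecast that the transition state would be late does not hold: judged by how far the bond changes have come at the transition state, 58% on average (under 40% early, over 60% late), the transition state is central; the per cent of the stretch says where it lies on the way, which is another measure.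

How high is the barrier? The calculation comes to a barrier of 41.5 kcal/mol in electronic energy above the complex of the two partners at ωB97M-V/def2-TZVP//B3LYP-D3(BJ)/ma-def2-SVP (with p functions on hydrogen) in a conductor-like polarizable continuum model of acetonitrile. Next to it stands a barrier of 34.1 kcal/mol in electronic energy above the complex of the two partners at B3LYP-D3(BJ)/ma-def2-SVP (with p functions on hydrogen) in a conductor-like polarizable continuum model of acetonitrile. The blind forecast of 35.0 kcal/mol for the barrier in electronic energy above the complex of the two partners at B3LYP-D3(BJ)/ma-def2-SVP (with p functions on hydrogen) in a conductor-like polarizable continuum model of acetonitrile was 0.9 kcal/mol too high, which counts as a hit.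

Do S5-C2 and C2-F8 change together or one after the other? C2-F8 reaches half of its change at 38% of the stretch of the path in which the bonds change, and S5-C2 reaches half of its change at 58% of that stretch. The blind forecast that S5-C2 would change before C2-F8 along the path does not hold: along the path C2-F8 changes before S5-C2. As for the shape of the path, the forecast that the path would run in one stage holds: the path runs in one stage.

Then S5-C2 and C2-F8 once more. At 99% of the stretch of the path in which the bonds change the electronic energy at B3LYP-D3(BJ)/ma-def2-SVP (with p functions on hydrogen) in a conductor-like polarizable continuum model of acetonitrile is 21.3 kcal/mol above the complex of the two partners, with S5-C2 at 1.99 Å (bond order 0.85), C2-F8 at 2.56 Å (0.03). Note that at 99% of that stretch the path is not yet at its end: the energy there lies 11.2 kcal/mol above the minimum at the product end of the path. The step comes with a reaction energy in electronic energy between the minima at the two ends of the path at B3LYP-D3(BJ)/ma-def2-SVP (with p functions on hydrogen) in a conductor-like polarizable continuum model of acetonitrile that comes to 10.1 kcal/mol.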